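Bonds to make and break in `C/N=C1/C[O:4][CH2:8][O:7]1>>C/N=C1/C[O+:4]=[C-:8][O:7]1.[H][H]`: H8a-H8b forms, while C8-H8a and C8-H8b break. Its class: steps of two public data sets, computed anew, in which bonds between the same elements form, break and change their order in the same pattern.

The reactant is a five-membered ring with two oxygens in it, a dioxolane skeleton, and it carries no formal charge. Going round the ring: O7 is bonded to a ring carbon that bears an exocyclic imine, whose nitrogen carries a methyl group. That imine carbon is bonded to a methylene carbon, the methylene carbon to O4, O4 to C8, and C8 to O7. C8 is therefore a second methylene group, set between the two ring oxygens. Its four substituents are O4, O7, H8a and H8b. O4 and O7 each have two single bonds in the reactant, and each has one of them to C8.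

Both hydrogens that react sit on that one carbon, and they leave it as a single molecule, H8a-H8b, the smaller of the two products as drawn. The other product keeps the five-membered ring. New in it: O4-C8 rises to a double bond, O4 bears a formal positive charge, and C8, with no hydrogen left, bears a formal negative charge. C8-O7 is drawn as a single line on both sides of the arrow. The imine, its methyl group and the other ring methylene are drawn alike on both sides.

At the saddle point, three of the five named atoms, C8, H8a and H8b, form a ring, and O4-C8 and C8-O7 lie outside it.

The geometries come from B3LYP-D3(BJ)/def2-SVP; the barriers, electronic energies in the gas phase, count from the minimum at the reactant end of the path. From M06-2X/def2-TZVP to ωB97M-V/def2-TZVP this step's barrier goes from 90.1 kcal/mol to 87.3 kcal/mol: by -2.8 kcal/mol. In its class, 75 steps computed alike, the same change comes to -2.8 kcal/mol in the median and to between -3.0 kcal/mol and -2.5 kcal/mol in eight of ten: this step lies inside that span. What to allow for on a next step of this class computed alike: 0.3 kcal/mol around the barrier at M06-2X/def2-TZVP with the class's median added, as in eight of ten or more of these steps. For this step too the sum came within the allowance: 87.3 kcal/mol, 0.0 kcal/mol from its barrier at ωB97M-V/def2-TZVP; taken as it is, the barrier at M06-2X/def2-TZVP misses that at ωB97M-V/def2-TZVP by 2.8 kcal/mol; this step is one of the 75 steps counted.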